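How much of the product already exists at the top of the climb in this step?

The step as drawn: `CC[N+:4](=[CH2:8])[C-:7](C#N)[C:2](C1OCCO1)=[O:6]>>CC[N:4]1[CH2:8][O:6][C:2](C2OCCO2)=[C:7]1C#N`. The step drawn here, read from left to right, is a ring closure of an acyl azomethine ylide to a 4-oxazoline.

Start with what the drawing demands. On the left, N4 bears a formal positive charge, an ethyl group and a double bond to the methylene end, C8. Next to it, C7 bears a formal negative charge and a cyano group, and it is joined to C2, the carbon of a carbonyl group whose oxygen is O6. C2 also carries a dioxolane ring. On the right stands a five-membered ring with no formal charges. One bond forms: C8-O6 closes the ring. N4-C8 drops to a single bond, C2-O6 drops to a single bond, and C7-C2 rises to a double bond. No bond is drawn as breaking.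

A sceptic needs three things from the saddle point. How long is the new bond there? How much bond order has it gained, and where do the neighbouring bonds stand? What has happened to the charges on the two atoms that meet?

Take the length. The transition state has C8-O6 at 1.99 Å at the transition state, and the path ends with C8-O6 at 1.46 Å at the product end of the path.

Bond orders are Wiberg bond orders in the IAO basis and charges are IAO charges, at B3LYP-D3(BJ)/def2-SVP. The saddle point carries C8-O6 with a bond order of 0.40 at the transition state, and C8-O6 has made 37% of its change in bond order. The same structure holds C7-C2 with a bond order of 1.37, N4-C8 with a bond order of 1.43 and C2-O6 with a bond order of 1.44.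

And the two atoms that meet? The methylene end carries a charge of -0.19 e on C8 at the reactant end of the path and a charge of -0.02 e on C8 at the transition state. For the oxygen the pair is a charge of -0.46 e on O6 at the reactant end of the path and a charge of -0.43 e on O6 at the transition state.

Where between reactant and product does this structure lie? This is an early transition state. Does the path pause anywhere on the way? The path has a single stage.

Only now comes the question of height. What follows is electronic energy at ωB97M-V/def2-TZVP on geometries from B3LYP-D3(BJ)/def2-SVP in the gas phase, with each barrier counted from the minimum at the reactant end of the path, wherever nothing else is named. How much does the answer depend on the method chosen? Keeping the structures of the saddle point and of the minima on both sides as B3LYP-D3(BJ)/def2-SVP gave them, the barrier in electronic energy above the minimum at the reactant end of the path in the gas phase is 9.3 kcal/mol at B3LYP-D3(BJ)/def2-SVP, 9.4 kcal/mol at B3LYP/6-31G(d), 10.0 kcal/mol at M06-2X/def2-TZVP, 8.1 kcal/mol at PBE0-D3(BJ)/def2-SVP and 7.5 kcal/mol at ωB97M-V/def2-TZVP.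

Does a surrounding medium move the barrier? Going from the gas phase to the SMD (solvation model based on density) continuum model of acetonitrile at B3LYP-D3(BJ)/def2-SVP, in electronic energy, moves the barrier, counted from the reactant at its lowest located minimum, by 0.4 kcal/mol: the two values count as about the same.

Where does the step end? The ring lies at the close of the path with a -7.9 kcal/mol reaction energy in electronic energy between the minima at the two ends of the path at ωB97M-V/def2-TZVP//B3LYP-D3(BJ)/def2-SVP in the gas phase.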